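`C[C:2]#[N+:7][CH2-:4].FC(F)[C:1](C1CC1)=[O:5]>>C[C:2]1=[N:7][CH2:4][O:5][C@:1]1(C(F)F)C1CC1`

`[CH:2]#[N+:7][CH2-:4].FC(F)[C:1](C1CC1)=[O:5]>>FC(F)[C@@:1]1(C2CC2)[CH:2]=[N:7][CH2:4][O:5]1`

The pair shown is made of two reactions of a single class: from left to right as drawn, a 1,3-dipolar cycloaddition of a nitrile ylide to a carbonyl group each time.

Both members start from the same ketone, whose carbonyl carbon C1 bears a difluoromethyl group and a cyclopropyl ring and is double-bonded to O5. On the left-hand side of each member this ketone stands beside a nitrile ylide, a chain of C2, N7 and C4 with a triple bond between C2 and N7, a positive formal charge on N7 and a negative one on the methylene carbon C4. The right-hand side of each member is a single molecule with a five-membered ring that holds one oxygen and one nitrogen. Two bonds form, C2-C1 and C4-O5, and these close that ring. C1-O5 drops to a single bond. The triple bond is gone, with a double bond between C2 and N7 in its place, and the two formal charges are gone as well. The one group that is changed stands on C2: the methyl member has a methyl group there, the hydrogen member a hydrogen atom. On each side it sits on C2 itself, an atom whose bonds change.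

For both members the reaction energy is taken between the separate, relaxed molecules of the two sides, right-hand side less left-hand side; the reaction energies compared come from the single level B3LYP-D3(BJ)/def2-SVP, for the gas phase; the four numbers rest on the structures optimised at B3LYP-D3(BJ)/def2-SVP, on which the harmonic frequencies are computed at the same level; a difference of 1.0 kcal/mol or less is too close to call; above that, the lower reaction energy is the more negative or less positive one; free energy is meant at 298.15 K, with each molecule as an ideal gas at 1 atm; where two molecules become one, the free motion of two is traded for vibration in one, and the entropy so lost puts the reaction energy in free energy above the electronic one. The methyl member's reaction energy in electronic energy amounts to -58.6 kcal/mol, the hydrogen member's to -55.2 kcal/mol; the two differ by 3.4 kcal/mol, with the methyl member the lower. In free energy the reaction energy of the methyl member is -38.6 kcal/mol and that of the hydrogen member -35.8 kcal/mol: the methyl member is lower in reaction energy by 2.8 kcal/mol. Run the hydrogen member's reaction forwards and the methyl member's backwards, on paper: the energy of that exchange is the hydrogen member's reaction energy less the methyl member's. From electronic energy to free energy, +20.0 kcal/mol is the shift of the methyl member's reaction energy and +19.4 kcal/mol that of the hydrogen member's; that takes the difference from +3.4 kcal/mol to +2.8 kcal/mol: a change of 0.6 kcal/mol. In this class, where 35 pairs of 33 reactions are counted, this change of the kind of energy shifts a reaction energy by 19.6 kcal/mol and the difference within a pair by 0.6 kcal/mol, median sizes; in eight pairs out of ten the difference changes by at most 0.8 kcal/mol; 25 pairs can be ranked in electronic energy, and in free energy the ranking is unchanged in 19, reversed in none and lost, as too close, in 6; this pair is part of that count. For a pair of the class that was not counted, the difference in free energy can be put equal to the one in electronic energy, a rule that is off by 0.8 kcal/mol or less eight times out of ten; the lower member stays the lower in 19 of 25 pairs that can be ranked; for a single reaction energy the median shift is 19.6 kcal/mol, two times the difference's 0.6 kcal/mol or more; the counts compare one setting with the other and give no verdict on the harmonic treatment. Held against that rule, this pair's difference changes by 0.6 kcal/mol, within the rule's 0.8 kcal/mol; in electronic energy as in free energy, the lower reaction energy belongs to the methyl member.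

How often such an estimate holds was counted on some computed cases of the class; for further cases it may hold less often.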